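`C[C:3]1=[N+:9]([O-:8])CCC1.CC[C:2]#[C:5]C>>CC[C:2]1=[C:5](C)[C@@:3]2(C)CCC[N:9]2[O:8]1`

`C[C:3]1=[N+:9]([O-:8])CCC1.CS[C:2]#[C:5]C>>CS[C:2]1=[C:5](C)[C@:3]2(C)CCC[N:9]2[O:8]1`

The two reactions drawn here belong to one class: read from left to right, each is a 1,3-dipolar cycloaddition of a nitrone to an alkyne.

The single change between the two structures is the group on C2: the ethyl member carries an ethyl group there, the methylthio member a methylthio group, attached through its sulfur atom. The rest of the two drawings is identical, except that the products are drawn with opposite configurations at C3; the hand drawn is arbitrary, since each reaction gives both enantiomers. The nitrone is a five-membered ring of N9, C3 and three methylene carbons. C3 bears a methyl group and is double-bonded to N9, which carries a positive formal charge and is bonded to the negatively charged oxygen O8. The alkyne has its triple bond between C2 and C5, and C5 bears a methyl group. In both members, C3-C5 forms and O8-C2 forms. C3-N9 drops to a single bond and C5-C2 drops to a double bond; no bond is drawn as broken. The changed group sits directly on C2, an atom that acquires a new bond to O8. Each product is a neutral bicycle carrying the group of its member on C2. Its new ring has five atoms, O8, N9, C3, C5 and C2, and shares N9 and C3 with the original ring, where C3 keeps its methyl group.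

A barrier means, for both members, the height above the separated molecules; two barriers that lie 1.0 kcal/mol or less apart count as too close to call; every barrier below is an electronic energy at B3LYP-D3(BJ)/def2-SVP; the energies in both media rest on the geometries optimised in the gas phase. In the gas phase, the ethyl member has a barrier of 11.8 kcal/mol and the methylthio member one of 9.4 kcal/mol; between the two lies a gap of 2.4 kcal/mol, the methylthio member being the lower. For the ethyl member the barrier in a conductor-like polarizable continuum model of toluene is 14.2 kcal/mol, for the methylthio member it is 11.7 kcal/mol: the methylthio member has the lower one, by 2.5 kcal/mol. From the gas phase to the conductor-like model of toluene the ethyl member's barrier moves by +2.4 kcal/mol and the methylthio member's by +2.3 kcal/mol: the gap (the methylthio member's barrier less the ethyl member's) goes from -2.4 kcal/mol to -2.5 kcal/mol and so moves by 0.1 kcal/mol. Taking the counted pairs of the class together, 266 pairs of 274 reactions, a single barrier moves by a median of 2.2 kcal/mol, the gap of a pair by a median of 0.2 kcal/mol, signs left aside; eight of ten gaps keep within 0.4 kcal/mol; counted over the 183 pairs whose gap is called in the gas phase: the same order in the conductor-like model of toluene in 173, the other order in none, too close to call in 10; the count holds this pair too. With a further pair of the class in view, the gap in the conductor-like model of toluene is usually found within 0.4 kcal/mol of the gap in the gas phase; the barriers themselves move at least twice as far: 2.2 kcal/mol in the median against 0.2 kcal/mol; none of these numbers says how accurate the continuum model is. With 0.1 kcal/mol, the move of this pair's gap lies within the 0.4 kcal/mol that eight of ten keep; and the order stands: the lower barrier is the methylthio member's in the gas phase and in the conductor-like model of toluene.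

How often such an estimate holds was counted on some computed cases of the class; for further cases it may hold less often.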